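`C[N:1]([NH:5]O)[CH:7](C)[CH3:2]`

Read from the drawing, N1 carries a methyl group and an isopropyl group whose methine carbon is C7, and the neighbouring N5 carries a hydroxyl group and the hydrogen H5: `C[N:1]([NH:5]O)[CH:7](C)[CH3:2]>>C/[N+:1](=[N:5]/O)[CH-:7]C.[CH4:2]`. A class here gathers steps in which the same bonds change; in this step a carbon-hydrogen bond forms, a carbon-carbon bond breaks, a hydrogen-nitrogen bond breaks and a nitrogen-nitrogen single bond becomes a double bond; its fellow members are steps that start from one molecule, from a public data set, recomputed here. Membership goes by the changing bonds and by which of them share an atom, not by what else the molecule bears; the largest member has 10 non-hydrogen atoms.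

The reactant `C[CH:7]([CH3:2])[N:1](C)[NH:5]O` is a single open-chain molecule in which N1 and N5 are joined by a single bond. N1 is bonded to its methyl carbon, to N5 and to C7, and bears no hydrogen. N5 is bonded to N1, to the hydroxyl oxygen and to H5; that oxygen has a hydrogen of its own, distinct from H5. C7 bears one hydrogen and two methyl groups, and C2 is the carbon of one of these. Along the bonds of the drawing, C2 and H5 are linked through C7, N1 and N5. One molecule enters the step and two leave it. Two bonds break, N5-H5 and C7-C2, and one forms, C2-H5. The new bond makes methane, `C`. In the other product, `C[CH-:7]/[N+:1](C)=[N:5]\O`, N1 bears a formal positive charge and a double bond to N5, and C7 bears a formal negative charge, with one hydrogen and one methyl group as its remaining substituents.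

Measured from the minimum at the reactant end of the path, the two barriers share one level, B3LYP-D3(BJ)/def2-SVP, which also gave geometries and harmonic frequencies; the gas counts as ideal, 1 atm, 298.15 K; in this class one molecule passes through the saddle point. Three terms lead from the electronic barrier to the free energy of activation: zero-point energy, thermal enthalpy, and minus the temperature times the entropy, each as a change. In free energy the barrier of this step reads 63.3 kcal/mol, in electronic energy 68.8 kcal/mol: they differ by the correction, -5.5 kcal/mol. Taken alone the entropy term amounts to -0.3 kcal/mol; with one molecule, translation is kept and rotation nearly so, and what changes is vibration. 51 steps counted for the class: a median correction of -5.5 kcal/mol, four in five between -6.5 kcal/mol and -4.6 kcal/mol; this step's correction lies inside that range. With only the electronic barrier of a further step in hand: take off 5.5 kcal/mol, keep 1.0 kcal/mol as margin; at least four of five counted steps lay inside. Here: 68.8 kcal/mol less 5.5 kcal/mol leaves 63.3 kcal/mol, against 63.3 kcal/mol computed: 0.0 kcal/mol apart, inside the margin.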